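`CC(C)(C)[C:1]1=[CH:3][CH:7]=[CH:6][C@:8]1(C)[CH:9]=O`

Two bonds decide this step, C9-C1 and C9-C8, and you read them off the reaction on the board: `CC(C)(C)[C:1]1=[CH:3][CH:7]=[CH:6][C@:8]1(C)[CH:9]=O>>CC(C)(C)[C@@:1]1([CH:9]=O)[CH:3]=[CH:7][CH:6]=[C:8]1C`. C9-C1 forms and C9-C8 breaks. Now look at the ring. It has five carbons as drawn. C8 carries the methyl group and the aldehyde carbon C9, C1 carries the tert-butyl group, and C1 and C8 are bonded to each other. What happens to the double bonds? C1-C3 drops to a single bond, and so does C7-C6, while C3-C7 and C8-C6 each rise to a double bond.

The step drawn here, read from left to right, is a [1,5]-sigmatropic shift of an acyl group around a cyclopentadiene ring.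

So what do you have to ask? How high is the saddle point between these two structures? And what number do you get for it in each kind of energy?

Let us fix the convention: unless something else is named, barriers are counted from the reactant at its lowest located minimum and given in electronic energy, in the gas phase, at ωB97M-V/def2-TZVP//B3LYP-D3(BJ)/def2-SVP. On that footing the calculation gives a barrier of 16.3 kcal/mol in electronic energy above the reactant at its lowest located minimum at ωB97M-V/def2-TZVP//B3LYP-D3(BJ)/def2-SVP in the gas phase. Bring in zero-point energy and you arrive at a barrier of 15.3 kcal/mol in electronic energy with zero-point energy above the reactant at its lowest located minimum at ωB97M-V/def2-TZVP//B3LYP-D3(BJ)/def2-SVP in the gas phase.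

What comes next? The enthalpy of activation is the difference in enthalpy between the transition state and the reactant, with zero-point and thermal energy included. For this step you have a barrier of 15.0 kcal/mol in enthalpy above the reactant at its lowest located minimum at ωB97M-V/def2-TZVP//B3LYP-D3(BJ)/def2-SVP in the gas phase. Going from electronic energy to enthalpy at B3LYP-D3(BJ)/def2-SVP in the gas phase lowers the barrier, counted from the reactant at its lowest located minimum, by 1.3 kcal/mol.

And free energy? The harmonic treatment gives a barrier of 15.8 kcal/mol in free energy (harmonic, 1 atm) above the reactant at its lowest located minimum at ωB97M-V/def2-TZVP//B3LYP-D3(BJ)/def2-SVP in the gas phase. Going from electronic energy to free energy (harmonic, 1 atm) at B3LYP-D3(BJ)/def2-SVP in the gas phase moves the barrier, counted from the reactant at its lowest located minimum, by 0.5 kcal/mol: the two values count as about the same. Take the low modes after Grimme and you have a barrier of 15.8 kcal/mol in free energy (low modes after Grimme, 1 atm) above the reactant at its lowest located minimum at ωB97M-V/def2-TZVP//B3LYP-D3(BJ)/def2-SVP in the gas phase.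

The standard state is the remaining choice. With harmonic modes the change of standard state brings you to a barrier of 15.8 kcal/mol in free energy (harmonic, 1 M) above the reactant at its lowest located minimum at ωB97M-V/def2-TZVP//B3LYP-D3(BJ)/def2-SVP in the gas phase. With the low modes after Grimme you arrive at a barrier of 15.8 kcal/mol in free energy (low modes after Grimme, 1 M) above the reactant at its lowest located minimum at ωB97M-V/def2-TZVP//B3LYP-D3(BJ)/def2-SVP in the gas phase.

Where does the step lead? The path shows a reaction energy of -0.9 kcal/mol in electronic energy between the minima at the two ends of the path at B3LYP-D3(BJ)/def2-SVP in the gas phase. It also shows a reaction energy of -0.4 kcal/mol in electronic energy between the minima at the two ends of the path at ωB97M-V/def2-TZVP//B3LYP-D3(BJ)/def2-SVP in the gas phase.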